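`COC(C[C:9]#[CH:5])OC.C[BH:8]C`

The bonds to account for are C9-B8 and C5-H8, which have to be made, and B8-H8, which has to be broken, in `COC(C[C:9]#[CH:5])OC.C[BH:8]C>>COC(C[C:9](=[CH2:5])[B:8](C)C)OC`.

As drawn, from left to right, this step is a hydroboration of an alkyne by a free monomeric borane, boron and hydrogen adding to one side over four centres.

On the left stand two molecules. The alkyne `[CH:5]#[C:9]CC(OC)OC` is a four-carbon chain: C5 is its terminal carbon and carries one hydrogen, and C9 is joined to C5 by a triple bond and, on its other side, to a methylene group. That methylene group links C9 to a carbon bearing one hydrogen and two methoxy groups, the carbon of a dimethyl acetal. The borane `C[BH:8]C` is a neutral molecule with three substituents on B8: two methyl groups and H8. On the right stands one molecule, the alkenyl borane `[CH2:5]=[C:9](CC(OC)OC)[B:8](C)C`. Its new bond C9-B8 places boron on the inner alkyne carbon, the one that carries the chain. The new bond C5-H8 places the hydrogen on the terminal carbon, which becomes a methylene end. H8 passes from B8 to C5, and B8-H8 is gone. In place of H8, B8 now holds C9 beside its two methyl groups. C9-C5 is a triple bond on the left and a double bond on the right.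

The comparison is of electronic energies in the gas phase; by reaction energy is meant the difference between the separate, relaxed molecules of the two sides; both levels are run on one set of geometries, from B3LYP-D3(BJ)/def2-SVP. This step's reaction energy reads -45.3 kcal/mol at B3LYP/def2-SVP and -51.9 kcal/mol at B3LYP-D3(BJ)/def2-SVP; the shift is -6.6 kcal/mol. For this class (104 counted steps), the shift has a median of -5.3 kcal/mol, eight of ten from -8.0 kcal/mol to -4.2 kcal/mol; among those counted, this step lies inside that span. On a further step of the class, the estimate of the reaction energy at B3LYP-D3(BJ)/def2-SVP is the value at B3LYP/def2-SVP less 5.3 kcal/mol; 2.7 kcal/mol is the margin, as far as that span reaches from the median; what the margin covers is the shift's spread among the counted steps, not the error of either level. For this step the rule yields -45.3 kcal/mol less 5.3 kcal/mol, that is -50.6 kcal/mol; at B3LYP-D3(BJ)/def2-SVP the calculation gives -51.9 kcal/mol; the two values lie 1.3 kcal/mol apart, inside the margin.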